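Of the two alkene products that one starting material can give, which lies behind the lower barrier?

The starting material is `[CH2:9]=[CH:7]/[CH:6]=[CH:4]\[CH2:1]c1cccc(C(F)(F)F)c1`, a benzene ring with a trifluoromethyl group and, meta to it, an open chain of five carbons. With the atoms labelled, the chain runs C1, C4, C6, C7, C9. C1 is the saturated carbon on the ring, and the two double bonds of the diene are C4-C6 and C7-C9, with a methylene end at C9. The hydrogen to watch is H1, which starts on C1 and ends on C9: `FC(F)(F)c1cccc([CH2:1]/[CH:4]=[CH:6]\[CH:7]=[CH2:9])c1>>FC(F)(F)c1cccc(/[CH:1]=[CH:4]/[CH:6]=[CH:7]\[CH3:9])c1`.

Read the drawing bond by bond. H1-C1 breaks and H1-C9 forms. C1-C4 rises to a double bond, and so does C6-C7. C4-C6 drops to a single bond, and so does C7-C9. C9 ends as a methyl group. The trifluoromethyl group stands outside all of this. In the starting material, the saturated carbon C1 cuts the diene off from the ring; in the product, the ring and both double bonds form one unbroken conjugated run.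

A second drawing has the same atoms and the same bond changes: `FC(F)(F)c1cccc([CH2:1]/[CH:4]=[CH:6]\[CH:7]=[CH2:9])c1>>FC(F)(F)c1cccc(/[CH:1]=[CH:4]\[CH:6]=[CH:7]/[CH3:9])c1`. The fork therefore lies in the name and in the shape of the product. The outward one-five shift to EZ-alkenes gives `[CH3:9]/[CH:7]=[CH:6]\[CH:4]=[CH:1]\c1cccc(C(F)(F)F)c1`, and the inward one-five shift to ZZ-alkenes gives `[CH3:9]/[CH:7]=[CH:6]\[CH:4]=[CH:1]/c1cccc(C(F)(F)F)c1`. Across C1-C4, the ring and C6 are drawn trans in the outward product and cis in the inward product. Across C6-C7, C4 and C9 are drawn cis in both.

For anyone who wants one alkene geometry from this chain, several questions are open. How far has H1 travelled at each transition state? How high is each barrier, counted from the one starting material? What tells the two transition states apart? And where does each product lie?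

Take the hydrogen transfer itself, and the two bonds to H1 at each saddle point. By bond order is meant the Wiberg bond order in the IAO basis, by charge the IAO charge, at B3LYP-D3(BJ)/def2-SVP. Start with the path to the trans product, where H1-C9 at the transition state of the outward one-five shift to EZ-alkenes path, 1.45 Å, and H1-C1, 1.42 Å, are about the same. In the calculation, at the transition state of the outward one-five shift to EZ-alkenes path, H1-C1 and H1-C9 are about equally far along. Turning to the path to the cis product, H1-C9 at the transition state of the inward one-five shift to ZZ-alkenes path, 1.44 Å, and H1-C1, 1.45 Å, are about the same. The optimised structure there tells the same kind of story in bond progress: at the transition state of the inward one-five shift to ZZ-alkenes path, H1-C1 and H1-C9 are about equally far along. Placed along the whole reaction, the transition state is central in both paths.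

With both transition states described, the next question is how high each one stands. Here the level is ωB97M-V/def2-TZVP//B3LYP-D3(BJ)/def2-SVP in the gas phase, energies are told in electronic energy and a barrier is measured from the reactant at its lowest located minimum, save where something else is named. Comparing the two paths, going from the outward one-five shift to EZ-alkenes path to the inward one-five shift to ZZ-alkenes path raises the barrier in electronic energy above the reactant at its lowest located minimum at ωB97M-V/def2-TZVP//B3LYP-D3(BJ)/def2-SVP in the gas phase by 2.4 kcal/mol, from 35.4 kcal/mol to 37.8 kcal/mol. On these two barriers, the outward one-five shift to EZ-alkenes path is favoured over the inward one-five shift to ZZ-alkenes path, of the paths computed.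

What, then, separates the two saddle points? Distances and charges are the first things to check. The two paths are about the same in the H1-C9 distance, the H1-C1 distance, the charge on H1, the charge on C1 and the charge on C9, all at the transition state.

Then come the two products, with their trans and cis arrangements across C1-C4. Set side by side, the reaction energy in electronic energy between the reactant and the product, each at its lowest located minimum at ωB97M-V/def2-TZVP//B3LYP-D3(BJ)/def2-SVP in the gas phase on the inward one-five shift to ZZ-alkenes path, -2.4 kcal/mol, is higher than that on the outward one-five shift to EZ-alkenes path, -4.6 kcal/mol.

A final look at the two barriers comes from the method that supplied the geometries: the barrier in electronic energy above the reactant at its lowest located minimum at B3LYP-D3(BJ)/def2-SVP in the gas phase on the outward one-five shift to EZ-alkenes path, 31.1 kcal/mol, is lower than that on the inward one-five shift to ZZ-alkenes path, 33.4 kcal/mol.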